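`CC/[CH:7]=[N+:3](\C)[CH2-:2].CO[C:8](C)=[CH2:1]`

Let us draw the ring of five atoms in which the bonds change: C7, N3 and C2 come from one partner, C8 and C1 from the other. Here is the reaction as drawn: `CC/[CH:7]=[N+:3](\C)[CH2-:2].CO[C:8](C)=[CH2:1]>>CC[C@@H:7]1[N:3](C)[CH2:2][C@:8](C)(OC)[CH2:1]1`. As drawn, from left to right, this step is a 1,3-dipolar cycloaddition of an azomethine ylide to an alkene.

We read the left side atom by atom. In `[CH2-:2]/[N+:3](C)=[CH:7]/CC`, C7 carries an ethyl group and one hydrogen and is drawn with a double bond to N3; N3 carries a methyl group and a formal plus; C2 is a methylene end with a formal minus. In `[CH2:1]=[C:8](C)OC`, C8 carries a methoxy group and a methyl group and is drawn with a double bond to C1, a methylene end. So C7 and C2 are the two outer atoms of the chain C7, N3, C2, and C1 and C8 are the two atoms of the carbon-carbon double bond.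

On the right side we find two new bonds, C7-C1 and C2-C8, and these close the ring we drew. C7-N3 drops to a single bond, and C1-C8 drops to a single bond. The ethyl, methyl and methoxy groups keep their bonds as drawn. The transition state we follow is the exo one, with methyl as the reference group.

Now we walk the path, and we need two conventions for it. Unless the sentence names something else, read every energy as electronic energy at B3LYP-D3(BJ)/def2-SVP in the gas phase and every barrier as measured from the complex of the two partners. By bond order is meant the Wiberg bond order in the IAO basis.

The atoms to look at are C7 and C1, then C2 and C8. In the calculation, 3% of the way along the stretch of the path in which the bonds change, the electronic energy at B3LYP-D3(BJ)/def2-SVP in the gas phase lies 1.3 kcal/mol above the complex of the two partners; C7-C1 measures 2.78 Å (bond order 0.07), C2-C8 measures 2.90 Å (0.07).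

Where does the transition state lie? The transition state is reached at 33% of the stretch of the path in which the bonds change. Judged by how far the bond changes have come at the transition state, 22% on average (under 40% early, over 60% late), the transition state is early; the per cent of the stretch says where it lies on the way, which is another measure.

And how high is it? The calculation finds a barrier of 3.3 kcal/mol in electronic energy above the complex of the two partners at B3LYP-D3(BJ)/def2-SVP in the gas phase. Beside it stands a barrier of 4.7 kcal/mol in electronic energy above the complex of the two partners at ωB97M-V/def2-TZVP//B3LYP-D3(BJ)/def2-SVP in the gas phase.

We turn to the two new bonds themselves. Along the path the bonds change in one stage. Do C7-C1 and C2-C8 change together, or one after the other? Along the path C7-C1 and C2-C8 change together. Where on the stretch does each of them reach the middle of its change? C7-C1 reaches half of its change at 52% of the stretch of the path in which the bonds change, and C2-C8 reaches half of its change at 54% of that stretch.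

We return to the atoms C7, C1, C2 and C8 for one more look. On the computed path, 99% of the way along the stretch of the path in which the bonds change, the electronic energy at B3LYP-D3(BJ)/def2-SVP in the gas phase lies 47.0 kcal/mol below the complex of the two partners; C7-C1 measures 1.69 Å (bond order 0.93), C2-C8 measures 1.70 Å (0.89). At 99% of that stretch the path is not yet at its end: the energy there lies 12.0 kcal/mol above the minimum at the product end of the path. The step has a reaction energy that comes to -59.0 kcal/mol in electronic energy between the minima at the two ends of the path at B3LYP-D3(BJ)/def2-SVP in the gas phase. With the geometries unchanged, a better level, ωB97M-V/def2-TZVP, gives this step a reaction energy of -67.5 kcal/mol.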